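Problem. Take the reaction `C[C-:1]=[NH2+:6].C#C[CH:8](C)O>>C#C[C:8](C)(O)[CH:1](C)[NH2:6]`, in which the carbon C1 of `C[C-]=[NH2+]` meets the C8-H8 bond of `C#CC(C)O` to give one molecule, `C#CC(C)(O)C(C)N`. How high is the barrier, and what is the reaction energy? The energies are electronic energies at B3LYP-D3/TZVP in the gas phase, each side as the set optimised it, each molecule on its own: the energies and the saddle point come from the RGD1 data set, which assigned the saddle point to this reaction with a trained classifier and reports no path followed from it at a DFT level. Ours are the bond orders (Wiberg, IAO basis) and the IAO charges, at B3LYP-D3(BJ)/def2-SVP on the set's geometries.

Solution. What has to be known at the outset is which bonds change. Reading the drawn structures: C8-H8 breaks, C1-H8 forms and C8-C1 forms, so C1 ends up inserted between C8 and H8. The reacting atoms C1, C8 and H8 make a ring of three atoms at the transition state.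

What would one guess without a computer? The forecaster pictured C1 as a carbene-like carbon whose empty orbital is filled in part by the neighbouring nitrogen. The forecaster reasoned that such a stabilised carbon should be a reluctant partner, so the barrier was expected to be costly. It reasoned that the oxygen and the alkyne on C8 should weaken the bond to H8, which would keep the cost from becoming prohibitive. For the geometry the forecaster expected H8 to bridge the two carbons, with the new bond from C1 to H8 stretched, and it thought that the two carbons would remain distant.

How high is the climb in fact? The calculation finds an 8.9 kcal/mol barrier above the separate reactants. On that height, the blind forecast of 27.0 kcal/mol for the barrier was 18.1 kcal/mol too high.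

Where do the three atoms stand at the saddle point? The optimised structure has C1-H8 at 1.26 Å and C8-C1 at 2.55 Å and C8-H8 at 1.44 Å at the transition state. The forecast of 1.32 Å for C1-H8 was 0.06 Å too long, which counts as a hit. As for the carbon-carbon distance, the forecast of 2.25 Å for C8-C1 was 0.30 Å too short.

How far has each bond changed there? In bond-order terms, C1-H8 has made 63% of its change in bond order, and C8-C1 has made 29% of its change in bond order. For the breaking bond, C8-H8 has made 63% of its change in bond order.

What remains is the energy of the product side. The computed balance is a reaction energy that comes to -53.0 kcal/mol. The way back then faces a 61.9 kcal/mol reverse barrier above the product.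

Answer: a barrier of 8.9 kcal/mol above the separate reactants at B3LYP-D3/TZVP; a reaction energy of -53.0 kcal/mol at B3LYP-D3/TZVP. A second calculation, at the more reliable ωB97M-V/def2-TZVP//B3LYP-D3(BJ)/def2-SVP and with each molecule at its lowest located minimum, gives this step a forward barrier of 17.9 kcal/mol.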